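A: Begin with what the forecaster could see. It had the drawn reactant `C=COC/C=C/C[Si](C)(C)C`, the drawn product `C=C[C@H](CC=O)C[Si](C)(C)C`, the bonds that change and the shape that was asked for. It had no geometry, no energy and no bond order.

B: Then read me the structures.

A: With labels the reactant is `C[Si](C)(C)C/[CH:4]=[CH:9]/[CH2:1][O:3][CH:8]=[CH2:7]`. O3 links the allylic methylene C1 to the vinyl carbon C8. C7 is the free end of the vinyl group. C4 is the alkene carbon that carries the trimethylsilylmethyl group. C7-C4 forms and O3-C1 breaks. The product `C[Si](C)(C)C[C@@H:4]([CH2:7][CH:8]=[O:3])[CH:9]=[CH2:1]` has an aldehyde at C8 and O3 and a terminal alkene at C9 and C1.

B: And the shape at the top?

A: The reacting atoms form a ring of six atoms, a boat.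

B: How did the forecaster get to a barrier?

A: The forecaster reasoned that the allyl part would take on some positive character. It thought that the carbon-oxygen bond would be further along than the carbon-carbon bond. The forecaster argued that the silicon, one carbon away from C4, could donate through its bond to carbon and should bring the barrier down somewhat.

B: Was anything expected to push the other way?

A: Yes. The forecaster thought that the large group on C4 would sit close to the vinyl ether part in a boat and would pay for eclipsing. It expected the help and the cost to offset each other in part, and that gave its guess for the barrier.

B: And the two distances?

A: The forecaster expected the breaking bond to be stretched beyond a normal single bond while the forming bond would still be long. It thought, mistakenly, that a boat would keep the two fragments somewhat closer than a chair would; in such rearrangements a boat usually holds them further apart. From that it guessed both lengths.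

B: The position of the saddle point?

A: The forecaster pictured both bonds about midway in their change, so it guessed a central transition state.

B: Now the calculation. Geometry before energy, please.

A: For the new bond, the optimised saddle point has C7-C4 measuring 2.45 Å at the transition state. On this distance, the forecast of 2.25 Å for C7-C4 is 0.20 Å shorter than the calculated value.

B: Where does that bond end up?

A: The path closes with C7-C4 measuring 1.55 Å at the product end of the path.

B: Now the bond to oxygen.

A: It starts with O3-C1 measuring 1.42 Å at the reactant end of the path, and the saddle point has O3-C1 measuring 2.04 Å at the transition state. The forecast of 1.95 Å for O3-C1 is 0.09 Å shorter than the calculated value and counts as a hit.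

B: Lengths are one gauge. How far have the bonds come electronically?

A: A word on definitions: the charges are IAO charges and the bond orders are of Wiberg's kind, in the IAO basis. The calculation finds a bond order of 0.28 for C7-C4 at the transition state and a bond order of 0.34 for O3-C1.

B: As shares of the whole change?

A: C7-C4 has made 29% of its change in bond order, and O3-C1 has made 64% of its change in bond order.

B: What about the four bonds that only change their order?

A: The vinyl ether side shows a bond order of 1.44 for C8-O3 and a bond order of 1.51 for C7-C8. The allyl side shows a bond order of 1.47 for C1-C9 and a bond order of 1.45 for C9-C4.

B: And the average for the forming and breaking pair?

A: The two forming and breaking bonds have made 46% of their change in bond order on average. As for where the saddle point lies, the blind forecast that the transition state would be central holds: the saddle point is central.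

B: That leaves the energy. What convention applies?

A: Throughout, the level is B3LYP-D3(BJ)/def2-SVP in the gas phase and the energies are given in electronic energy, unless something else is named; a barrier is counted from the minimum at the reactant end of the path.

B: What does the whole step release or cost?

A: The two ends of the path are linked by a reaction energy in electronic energy between the minima at the two ends of the path at B3LYP-D3(BJ)/def2-SVP in the gas phase that comes to -12.6 kcal/mol.

B: How do other functionals see the climb on the same geometries?

A: One single point yields a 36.8 kcal/mol barrier in electronic energy above the minimum at the reactant end of the path at M06-2X/6-311+G(d,p)//B3LYP-D3(BJ)/def2-SVP in the gas phase. Another yields a 36.1 kcal/mol barrier in electronic energy above the minimum at the reactant end of the path at ωB97M-V/def2-TZVP//B3LYP-D3(BJ)/def2-SVP in the gas phase. The third has a 34.9 kcal/mol barrier in electronic energy above the minimum at the reactant end of the path at ωB97X-D/6-311+G(d,p)//B3LYP-D3(BJ)/def2-SVP in the gas phase.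

B: And where the geometry itself was optimised?

A: There the boat stands behind a 29.9 kcal/mol barrier in electronic energy above the minimum at the reactant end of the path at B3LYP-D3(BJ)/def2-SVP in the gas phase. Against that value, the blind forecast of 32.0 kcal/mol for the barrier in electronic energy above the minimum at the reactant end of the path at B3LYP-D3(BJ)/def2-SVP in the gas phase lies 2.1 kcal/mol over the calculated value.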